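A: How high is the barrier to turning this molecule about its central bond?

B: Begin with the drawing: `O=C(Nc1cc[c:9]([Cl:4])[c:1](-[c:5]2[n:3]nc3c(Cl)cc[cH:6][n:8]32)[cH:7]1)c1c(C)cc(cc1)Cl`.

A: Which part moves?

B: The moving part is C1-C5, the single bond that joins a benzene ring to the five-membered ring of a fused system, where a triazole shares an edge with a pyridine ring. The motion is a biaryl-type turn through the plane. Next to the axis, C9 bears a chlorine, C7 bears a hydrogen, N8 belongs to a fused ring and N3 is bare. H6 sits on the pyridine carbon bonded to N8, and another chlorine sits on that same pyridine ring. An amide arm stands on the benzene carbon bonded to C7, and the far ring of that arm bears a methyl group and a chlorine.

A: Where do the figures come from?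

B: A neural network potential named OrbMol v2 produced both energies and geometries.

A: Which atoms meet on the way through?

B: At the top of the barrier C9 faces N3 and C7 faces N8. A second flat form, C9 beside N8, was left out.

A: A forecaster worked from the drawing alone. It judged this passage the kinder of the two flat routes, with the chlorine slipping beside N3 rather than colliding with H6. The chlorine and the lone pair of N3 still repelled each other, though the wide outer angles of the five-membered ring eased that contact. H7 also pressed hard against H6, and the regained conjugation between the rings repaid only part of the strain, while bonds and angles could splay to relieve some more. The forecaster settled on a moderate barrier, well below the passage of chlorine past H6 yet clearly above that of an unsubstituted biaryl. For the starting form, it pictured the chlorine and the neighbouring hydrogen holding the rings strongly twisted, short of perpendicular, with residual conjugation and a favourable chlorine-to-ring contact pulling them a little toward the plane.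

B: What did the calculation find for the geometry?

A: The potential stands in for ωB97M-V/def2-TZVPD. The twist of one ring against the other reads 0° at the top of the barrier, against about 55° in the starting form and about 55° in the final form. The dihedral angle C9-C1-C5-N8 is 180° at the top of the barrier. At the top of the barrier, where C9 meets N3, Cl4···N3 is down to 2.86 Å. At the top of the barrier, where C7 meets N8, H7···H6 is down to 1.68 Å. C1-C5 goes from 1.47 Å in the starting form to 1.48 Å at the top of the barrier and to 1.47 Å in the final form. The angle C7-C1-C5 reads 121° at the top of the barrier, against 118° in the starting form and 118° in the final form.

B: And how much energy does the passage cost?

A: The measure is gas-phase electronic energy, from the first minimum. The molecule faces a climb of 12.7 kcal/mol to the saddle point. The path was traced from a single initial conformer. On the barrier the forecaster said 8.0 kcal/mol, which is 4.7 kcal/mol too low. End minus start comes to 0.1 kcal/mol, and the two count as level. On the twist at the start the forecaster said 62°, which is about 7° too wide.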